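Question: for the step below, how do its barriers at two levels of theory stand to each other, where does it lie among steps of its kind, and what allowance does that give for a next step?

The groups on and next to the reacting atoms can be read off the reaction as drawn, `[H]/N=[CH:6]\C.[H]/N=[C:4](/C)[N:5](C)C>>C[NH:5]C.[H]/N=[C:4](C)\[C:6](C)=N\[H]`.

A class here gathers steps in which the same bonds change; in this step a carbon-carbon bond forms, a hydrogen-nitrogen bond forms, a carbon-hydrogen bond breaks and a carbon-nitrogen bond breaks; its fellow members are steps that start from two molecules, from a public data set, recomputed here. Of a structure only the changing bonds, and which of them have an atom in common, decide on membership; 10 non-hydrogen atoms is the largest member's size.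

The imine `[H]/N=[CH:6]\C` has C6 carrying H6 and a methyl group, and C6 is double-bonded to a nitrogen that bears one hydrogen. The amidine `[H]/N=[C:4](/C)[N:5](C)C` has C4 carrying a methyl group, double-bonded to a nitrogen of the same kind, and singly bonded to N5. N5 is the nitrogen of a dimethylamino group: it bears two methyl groups and has no hydrogen in this reactant. C6-H6 breaks and N5-H6 forms, which hands H6 from C6 to N5. N5-C4 breaks, which frees the dimethylamino group from C4, and C4-C6 forms in the same step. At the saddle point C4, C6, H6 and N5 form a ring of four atoms. The products are dimethylamine `C[NH:5]C`, with the former H6 on N5, and the diimine `[H]/N=[C:4](C)\[C:6](C)=N\[H]`, whose new C4-C6 bond joins two carbons that each bear a methyl group and a doubly bonded nitrogen.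

Both barriers are electronic energies in the gas phase, counted from the separated molecules, on geometries from B3LYP-D3(BJ)/def2-SVP. Between M06-2X/def2-TZVP and ωB97M-V/def2-TZVP this step's barrier moves by -0.5 kcal/mol: from 70.4 kcal/mol to 69.9 kcal/mol. Among the 130 steps of its class computed alike the median move is 0.0 kcal/mol; between -0.9 kcal/mol and +0.5 kcal/mol lie eight of ten: this step lies inside that span. A small median move, 0.0 kcal/mol: the allowance is what to mind; take the barrier at M06-2X/def2-TZVP of a next step computed alike and add the median of its class; the barrier at ωB97M-V/def2-TZVP should lie within 0.9 kcal/mol of that: it held in eight of ten or more of these steps. On this step itself the barrier at M06-2X/def2-TZVP lies 0.5 kcal/mol from the one at ωB97M-V/def2-TZVP; the median added brings it to 70.4 kcal/mol, 0.5 kcal/mol away: within the allowance. This step belongs to the 130 steps counted.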